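I begin with the bonds that have to be made and broken, and I read them off `CN(C)C(=O)[C:12]1=[CH:3][CH:2]=[CH:10][CH2:6][CH2:4]1.[CH2:1]=[CH2:7]>>CN(C)C(=O)[c:12]1[cH:3][cH:2][cH:10][cH:6][cH:4]1.[CH3:1][CH3:7]`. H6-C1 forms. H4-C7 forms. H6-C6 breaks. C4-H4 breaks. That makes two bonds formed and two broken. Now I place the atoms. C1 and C7 are the two carbons of the alkene. C6 and C4 are neighbours in the six-membered ring, and C4 is also bonded to C12, the ring carbon that carries the dimethylamide group. So H6 leaves C6 for C1, and H4 leaves C4 for C7. C1-C7 drops to a single bond. C6-C4 gains double-bond character, and the ring ends up as a benzene ring.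

The step drawn here, read from left to right, is a transfer of two hydrogens from a dihydroarene to an alkene, drawn as one step.

I have two questions. How high is the barrier for this step? And how far does that number differ from level to level? The saddle point and the minima on both sides were optimised at B3LYP-D3(BJ)/def2-SVP. Every other level is a single point on those geometries. The level is B3LYP-D3(BJ)/def2-SVP in the gas phase and the energies are given in electronic energy, unless something else is named; a barrier is counted from the separated molecules.

I start with the geometry's own level, which gives a barrier in electronic energy above the separated molecules at B3LYP-D3(BJ)/def2-SVP in the gas phase that comes to 21.4 kcal/mol. Next I leave out the dispersion term. The calculation now has a barrier in electronic energy above the separated molecules at B3LYP/def2-SVP//B3LYP-D3(BJ)/def2-SVP in the gas phase that comes to 27.0 kcal/mol. Now I change the basis set and restore the dispersion term. That gives a barrier in electronic energy above the separated molecules at B3LYP-D3(BJ)/6-31G(d)//B3LYP-D3(BJ)/def2-SVP in the gas phase that comes to 23.7 kcal/mol. I move on to another functional with a triple-zeta basis set, and I find a barrier in electronic energy above the separated molecules at PBE0-D3(BJ)/def2-TZVP//B3LYP-D3(BJ)/def2-SVP in the gas phase that comes to 21.8 kcal/mol. Two levels remain, and they share a basis set. One gives a barrier in electronic energy above the separated molecules at M06-2X/6-311+G(d,p)//B3LYP-D3(BJ)/def2-SVP in the gas phase that comes to 30.4 kcal/mol. The other gives a barrier in electronic energy above the separated molecules at ωB97X-D/6-311+G(d,p)//B3LYP-D3(BJ)/def2-SVP in the gas phase that comes to 29.5 kcal/mol.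

Now the reaction energies, in the same order. I begin with a reaction energy in electronic energy between the separate, relaxed molecules of the two sides at B3LYP-D3(BJ)/def2-SVP in the gas phase that comes to -42.2 kcal/mol and a reaction energy in electronic energy between the separate, relaxed molecules of the two sides at B3LYP/def2-SVP//B3LYP-D3(BJ)/def2-SVP in the gas phase that comes to -42.7 kcal/mol. Then come a reaction energy in electronic energy between the separate, relaxed molecules of the two sides at B3LYP-D3(BJ)/6-31G(d)//B3LYP-D3(BJ)/def2-SVP in the gas phase that comes to -43.3 kcal/mol and a reaction energy in electronic energy between the separate, relaxed molecules of the two sides at PBE0-D3(BJ)/def2-TZVP//B3LYP-D3(BJ)/def2-SVP in the gas phase that comes to -41.7 kcal/mol. The last two are a reaction energy in electronic energy between the separate, relaxed molecules of the two sides at M06-2X/6-311+G(d,p)//B3LYP-D3(BJ)/def2-SVP in the gas phase that comes to -39.9 kcal/mol and a reaction energy in electronic energy between the separate, relaxed molecules of the two sides at ωB97X-D/6-311+G(d,p)//B3LYP-D3(BJ)/def2-SVP in the gas phase that comes to -40.0 kcal/mol.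

Now I set each barrier against the geometry's own level. The dispersion term comes up again here. At B3LYP-D3(BJ)/def2-SVP, in electronic energy, the D3(BJ) dispersion term lowers the barrier, counted from the separated molecules, by 5.6 kcal/mol. I turn to the basis set. Set against B3LYP-D3(BJ)/def2-SVP, B3LYP-D3(BJ)/6-31G(d)//B3LYP-D3(BJ)/def2-SVP raises the barrier, counted from the separated molecules, by 2.3 kcal/mol, both in electronic energy in the gas phase. Then the triple-zeta level. Set against B3LYP-D3(BJ)/def2-SVP, PBE0-D3(BJ)/def2-TZVP//B3LYP-D3(BJ)/def2-SVP moves the barrier, counted from the separated molecules, by 0.4 kcal/mol, which counts as about the same, both in electronic energy in the gas phase. Then the pair with the shared basis set. Set against B3LYP-D3(BJ)/def2-SVP, M06-2X/6-311+G(d,p)//B3LYP-D3(BJ)/def2-SVP raises the barrier, counted from the separated molecules, by 9.0 kcal/mol, both in electronic energy in the gas phase. Set against B3LYP-D3(BJ)/def2-SVP, ωB97X-D/6-311+G(d,p)//B3LYP-D3(BJ)/def2-SVP raises the barrier, counted from the separated molecules, by 8.1 kcal/mol, both in electronic energy in the gas phase.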